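`C1CC1[N+:3](=[CH2:5])[O-:9].CN(C)[C:1]#[C:8]C`

How high is the barrier of this step, and how does that number move with the kind of energy, the level and the medium?

At one end of the triple bond, C1 carries the dimethylamino group, and at the other end C8 carries a methyl group. In the other partner, N3 carries a cyclopropyl group and stands between the methylene end C5 and the oxygen O9; N3 bears a formal positive charge and O9 a formal negative one. The step as drawn is `C1CC1[N+:3](=[CH2:5])[O-:9].CN(C)[C:1]#[C:8]C>>CN(C)[C:1]1=[C:8](C)[CH2:5][N:3](C2CC2)[O:9]1`. As drawn, from left to right, this step is a 1,3-dipolar cycloaddition of a nitrone to an alkyne. C5-C8 and O9-C1 form, and the product holds a five-membered ring.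

The forecaster reasoned that the dimethylamino group would push electron density onto C8. The forecaster judged C5 the electrophilic end of the other partner and O9 its electron-rich end. The forecaster expected the push of the amino group to lower the barrier relative to an alkyne without that group. The forecaster reasoned that exchanging pi bonds for two sigma bonds should be exothermic, and it thought the conjugated double bond between C1 and C8 should stabilise the product further.

To fix the terms, unless something else is named, barriers are counted from the complex of the two partners and given in electronic energy, in the gas phase, at ωB97M-V/def2-TZVP//B3LYP-D3(BJ)/def2-SVP. The calculation finds a 19.8 kcal/mol barrier above the complex of the two partners, in electronic energy at ωB97M-V/def2-TZVP//B3LYP-D3(BJ)/def2-SVP in the gas phase. The blind forecast of 13.0 kcal/mol for the barrier in electronic energy above the complex of the two partners at ωB97M-V/def2-TZVP//B3LYP-D3(BJ)/def2-SVP in the gas phase came out 6.8 kcal/mol too low.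

The first kind of energy in the series brings a 20.2 kcal/mol barrier above the complex of the two partners, in electronic energy with zero-point energy at ωB97M-V/def2-TZVP//B3LYP-D3(BJ)/def2-SVP in the gas phase. The next quantity is the heat taken up at constant pressure on the way to the saddle point. Enthalpy comes next, with a 19.1 kcal/mol barrier above the complex of the two partners, in enthalpy at ωB97M-V/def2-TZVP//B3LYP-D3(BJ)/def2-SVP in the gas phase. The step to harmonic free energy yields a 23.1 kcal/mol barrier above the complex of the two partners, in free energy (harmonic, 1 atm) at ωB97M-V/def2-TZVP//B3LYP-D3(BJ)/def2-SVP in the gas phase. Treating the low modes after Grimme leads to a 21.7 kcal/mol barrier above the complex of the two partners, in free energy (low modes after Grimme, 1 atm) at ωB97M-V/def2-TZVP//B3LYP-D3(BJ)/def2-SVP in the gas phase. The standard state is the remaining choice: the harmonic treatment has a 23.1 kcal/mol barrier above the complex of the two partners, in free energy (harmonic, 1 M) at ωB97M-V/def2-TZVP//B3LYP-D3(BJ)/def2-SVP in the gas phase. With the low modes after Grimme, the saddle point stands at a 21.7 kcal/mol barrier above the complex of the two partners, in free energy (low modes after Grimme, 1 M) at ωB97M-V/def2-TZVP//B3LYP-D3(BJ)/def2-SVP in the gas phase.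

The geometries can stay fixed while the method changes, and then the barrier in electronic energy above the complex of the two partners in the gas phase, always with the saddle point and the minima on both sides as optimised at B3LYP-D3(BJ)/def2-SVP, comes to 16.0 kcal/mol at B3LYP-D3(BJ)/def2-SVP, 18.8 kcal/mol at M06-2X/6-31G(d), 14.7 kcal/mol at PBE0-D3(BJ)/def2-SVP, 15.9 kcal/mol at PBE0-D3(BJ)/def2-TZVP and 19.8 kcal/mol at ωB97M-V/def2-TZVP.

The medium is the last thing to vary. The barrier, counted from the complex of the two partners, moves by 0.5 kcal/mol on the way from the gas phase into a conductor-like polarizable continuum model of acetonitrile, at B3LYP-D3(BJ)/def2-SVP, in electronic energy: the two values count as about the same. The barrier, counted from the complex of the two partners, rises by 1.2 kcal/mol on the way from the gas phase into the SMD (solvation model based on density) continuum model of acetonitrile, at B3LYP-D3(BJ)/def2-SVP, in electronic energy. The barrier, counted from the complex of the two partners, moves by 0.3 kcal/mol on the way from the gas phase into a conductor-like polarizable continuum model of toluene, at B3LYP-D3(BJ)/def2-SVP, in electronic energy: the two values count as about the same. The barrier, counted from the complex of the two partners, moves by 0.5 kcal/mol on the way from the gas phase into the SMD (solvation model based on density) continuum model of toluene, at B3LYP-D3(BJ)/def2-SVP, in electronic energy: the two values count as about the same.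

The path ends at the product `CC1=C(N(C)C)ON(C2CC2)C1`. The step has a reaction energy of -40.2 kcal/mol between the minima at the two ends of the path, in electronic energy at B3LYP-D3(BJ)/def2-SVP in the gas phase. The calculation also has a reaction energy of -44.3 kcal/mol between the minima at the two ends of the path, in electronic energy at ωB97M-V/def2-TZVP//B3LYP-D3(BJ)/def2-SVP in the gas phase. The blind forecast of -50.0 kcal/mol for the reaction energy in electronic energy between the minima at the two ends of the path at ωB97M-V/def2-TZVP//B3LYP-D3(BJ)/def2-SVP in the gas phase came out 5.7 kcal/mol too low.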